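The forecaster's first thought on seeing `CC(=O)OC[C@@:4]1(C(F)(F)F)[CH2:5][C:9](=O)[O:2]1>>CC(=O)OC[C:4](C(F)(F)F)=[CH2:5].O=[C:9]=[O:2]` went to the four-membered ring. As drawn, from left to right, this step is a loss of carbon dioxide from a beta-lactone ([2+2] cycloreversion to an alkene).

The ring of the lactone is made up of C4, C5, C9 and O2. C4 bears the trifluoromethyl group and the acetoxymethyl arm, C5 is a methylene carbon, and C9 is the carbonyl carbon, joined to O2 in the ring. As drawn, C5-C9 and C4-O2 break. C5-C4 rises to a double bond in the alkene, and O2-C9 rises to a double bond in carbon dioxide.

The forecaster reasoned that a synchronous fragmentation of the ring would be orbitally awkward. It pictured O2 leaving C4 with positive character developing on C4 and negative character developing on the carboxylate fragment. It reasoned that the barrier would depend on how well C4 could tolerate positive charge. The trifluoromethyl group and the acetoxymethyl arm should both withdraw electrons inductively and make that charge costly. The forecaster thought the ester arm too remote to offer meaningful help. It concluded that the barrier would be pushed upward by this cost.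

The forecaster pictured the carbon-oxygen bond stretched beyond the carbon-carbon bond at the top of the barrier. It assumed that both ring bonds would be substantially but incompletely broken. The bond between C4 and C5 should stand only partway toward alkene length. The forecaster judged that the transition state would be close neither to the reactant nor to the separated fragments. It concluded that the transition state would be central.

The energy comes next. What follows is electronic energy at ωB97M-V/def2-TZVP on geometries from B3LYP-D3(BJ)/def2-SVP in the gas phase wherever nothing else is named, with each barrier counted from the minimum at the reactant end of the path. The computed path has a barrier in electronic energy above the minimum at the reactant end of the path at ωB97M-V/def2-TZVP//B3LYP-D3(BJ)/def2-SVP in the gas phase that comes to 46.7 kcal/mol. The blind forecast of 44.0 kcal/mol for the barrier in electronic energy above the minimum at the reactant end of the path at ωB97M-V/def2-TZVP//B3LYP-D3(BJ)/def2-SVP in the gas phase came out 2.7 kcal/mol too low. The step as a whole comes with a reaction energy of -12.0 kcal/mol in electronic energy between the minima at the two ends of the path at ωB97M-V/def2-TZVP//B3LYP-D3(BJ)/def2-SVP in the gas phase.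

Geometry is the second question, and the carbon-carbon ring bond opens it. The optimised structures have C5-C9 measuring 1.53 Å at the reactant end of the path and C5-C9 measuring 1.81 Å at the transition state. The forecast of 1.90 Å for C5-C9 came out 0.09 Å too long, which counts as a hit. The carbon-oxygen ring bond goes from C4-O2 measuring 1.45 Å at the reactant end of the path to C4-O2 measuring 2.11 Å at the transition state. The forecast of 2.05 Å for C4-O2 came out 0.06 Å too short, which counts as a hit.

The motion across the barrier has a single imaginary frequency of 856i cm-1. The bond orders are of Wiberg's kind, in the IAO basis and the charges are IAO charges, at B3LYP-D3(BJ)/def2-SVP. C5-C9 makes up 71% of the stretching of the two breaking bonds in the imaginary mode, and C4-O2 makes up 29% of the stretching of the two breaking bonds in the imaginary mode. The two breaking bonds show C5-C9 with a bond order of 0.52 at the transition state and C4-O2 with a bond order of 0.21. The other two ring bonds show C5-C4 with a bond order of 1.28 and O2-C9 with a bond order of 1.47. Along the path the bonds change in one stage, with a synchronicity of 0.74 at the transition state. At the transition state, C5-C9 is less advanced than C4-O2. In terms of progress, C5-C9 stands at 45% of its change in bond order at the transition state, and C4-O2 stands at 76% of its change in bond order. On average the two breaking bonds stand at 61% of their change in bond order. The blind forecast that the transition state would be central does not hold: this is a late transition state.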